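In `c1ccc([N+:8](=[CH2:1])[O-:6])cc1.CS(=O)(=O)[C:5]#[N:7]>>CS(=O)(=O)[C:5]1=[N:7][CH2:1][N:8](c2ccccc2)[O:6]1` two bonds have to be made, C1-N7 and O6-C5, and no bond has to be broken. As drawn, from left to right, this step is a 1,3-dipolar cycloaddition of a nitrone to a nitrile. The nitrone `[CH2:1]=[N+:8]([O-:6])c1ccccc1` contributes a chain of three atoms, C1, N8 and O6. C1 is a methylene end, carrying two hydrogens and joined to N8 by a double bond. N8 bears a phenyl ring and a formal positive charge, and O6 is a terminal oxygen with a formal negative charge. The nitrile `CS(=O)(=O)[C:5]#[N:7]` is methanesulfonyl cyanide. Its carbon C5 has a triple bond to N7 and one further neighbour, the sulfur of a methylsulfonyl group, where two oxygens and a methyl group complete the substitution at sulfur. N7 is a terminal nitrogen and carries no substituent. The product `CS(=O)(=O)[C:5]1=[N:7][CH2:1][N:8](c2ccccc2)[O:6]1` is a neutral molecule with a five-membered ring. Round that ring the atoms run C5, N7, C1, N8, O6. C1-N8 drops to a single bond. N7-C5, a triple bond in the nitrile, is a double bond in the product, and it is the one double bond of the ring. The formal charges at N8 and O6 are absent from the product. C1 is now a ring methylene flanked by N7 and N8. C5 is bonded to N7, O6 and the sulfur of the methylsulfonyl group, and N8 is bonded to C1, O6 and the phenyl ring. By reaction energy is meant the difference between the separate, relaxed molecules of the two sides; both levels are run on one set of geometries, from B3LYP-D3(BJ)/def2-SVP; all energies are electronic energies in the gas phase. From B3LYP/def2-SVP to B3LYP-D3(BJ)/def2-SVP this step's reaction energy goes from -31.5 kcal/mol to -38.1 kcal/mol: the reaction energy shifts by -6.6 kcal/mol. For this class (67 counted steps), the median shift is -5.8 kcal/mol and eight of ten fall between -6.9 kcal/mol and -4.8 kcal/mol; this step is among those counted and lies inside that span. On a further step of the class, its reaction energy at B3LYP/def2-SVP less 5.8 kcal/mol stands for the one at B3LYP-D3(BJ)/def2-SVP, give or take 1.1 kcal/mol, as far as that span reaches from the median; such a margin covers the move from one level to the other and says nothing of the error left at the second. Applied to this step, the rule turns -31.5 kcal/mol into -37.3 kcal/mol (less 5.8 kcal/mol), against -38.1 kcal/mol at B3LYP-D3(BJ)/def2-SVP, a gap of 0.8 kcal/mol, inside the margin.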